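`COC(OC)[C:5]1=[CH:6][C@@H:1]2[CH:9]=[CH:8][C@H:2]1[CH2:11][CH2:7]2`

C1-C7 and C2-C11 have to break and C11-C7 has to become a double bond in `COC(OC)[C:5]1=[CH:6][C@@H:1]2[CH:9]=[CH:8][C@H:2]1[CH2:11][CH2:7]2>>COC(OC)[c:5]1[cH:6][cH:1][cH:9][cH:8][cH:2]1.[CH2:11]=[CH2:7]`. As drawn, from left to right, this step is a retro-Diels-Alder loss of an alkene from a bicyclooctadiene to an arene. The reactant, `COC(OC)[C:5]1=[CH:6][C@@H:1]2[CH:9]=[CH:8][C@H:2]1[CH2:11][CH2:7]2`, has eight carbons in its bicyclic skeleton. C1 and C2 are the two bridgeheads, each bearing one hydrogen, and three bridges join them. One bridge is the saturated pair of methylene carbons, with C7 on C1 and C11 on C2. The second is the double bond C8-C9, with C9 on C1 and C8 on C2, and each of these two carbons bears one hydrogen. The third is the double bond C6-C5, with C6 on C1 and C5 on C2. C6 bears one hydrogen, and C5 carries the one substituent on the skeleton, a dimethoxymethyl group: a single carbon with one hydrogen and two methoxy groups. None of the bonds of that group is among those that change. The six-membered ring of C1, C6, C5, C2, C8 and C9 holds both double bonds of the reactant. With C1-C7 and C2-C11 broken, the saturated bridge leaves as a separate molecule, `[CH2:11]=[CH2:7]`, in which C11-C7 rises to a double bond. What is new in the other product, `COC(OC)[c:5]1[cH:6][cH:1][cH:9][cH:8][cH:2]1`, is its benzene ring, made of those same six carbons. C1-C6, C1-C9, C5-C2 and C2-C8 gain double-bond character, while C6-C5 and C8-C9, double as drawn in the reactant, are now bonds of the benzene ring. C1 and C2 each bear one hydrogen as ring carbons, and C5 bears the dimethoxymethyl group. Both barriers are electronic energies in the gas phase, counted from the reactant at its lowest located minimum, on geometries from B3LYP-D3(BJ)/def2-SVP. This step's barrier is 29.4 kcal/mol at B3LYP-D3(BJ)/def2-SVP and 35.8 kcal/mol at ωB97M-V/def2-TZVP: it moves by +6.4 kcal/mol. Among the 78 steps of its class computed alike the median move is +6.8 kcal/mol; between +6.0 kcal/mol and +8.0 kcal/mol lie eight of ten: this step lies inside that span. Add the class's median to a barrier at B3LYP-D3(BJ)/def2-SVP: in eight of ten or more of these steps the sum lay within 1.2 kcal/mol of the barrier at ωB97M-V/def2-TZVP; on a next step of the class allow for as much. On this step itself 29.4 kcal/mol with the median added gives 36.2 kcal/mol, 0.4 kcal/mol from the 35.8 kcal/mol at ωB97M-V/def2-TZVP: within that allowance.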